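Notes to self on one ring closure, starting from the bonds. The step as drawn is `FC(F)(F)[C:2](=[CH2:3])[CH-:5][N+:1]#[C:9]c1ccc(Br)cc1>>FC(F)(F)[C:2]1=[CH:5][N:1]=[C:9](c2ccc(Br)cc2)[CH2:3]1`. C9-C3 is the one bond that forms, and no bond is drawn as breaking. The other drawn differences are in bond type. C9-N1 is drawn triple on the left and double on the right. C2-C3 is drawn double on the left and single on the right. C5-C2 is drawn single on the left and double on the right. C5-N1 is drawn single on both sides.

Now the left-hand structure, atom by atom. C3 is a methylene end, double-bonded to C2. C2 carries the trifluoromethyl group and is joined to C5. C5 holds one hydrogen and the formal negative charge. N1 holds the formal positive charge and is bonded to C5 and C9. C9 carries the bromophenyl ring, with the bromine opposite the point of attachment. That makes a chain of five atoms, C3, C2, C5, N1, C9, so joining its two ends gives a ring. The drawn product is a five-membered ring with no formal charges. C3 keeps both of its hydrogens and C5 keeps its one, so no hydrogen moves.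

As drawn, from left to right, this step is a 1,5-electrocyclisation of a C-vinyl nitrile ylide.

Two conventions for these notes. The level is B3LYP-D3(BJ)/def2-SVP in the gas phase, the energies are given in electronic energy and a barrier is counted from the minimum at the reactant end of the path, unless something else is named. By bond order is meant the Wiberg bond order in the IAO basis, by charge the IAO charge.

The atoms to watch along the path are C9 and C3. At 3% of the stretch of the path in which the bonds change, the electronic energy at B3LYP-D3(BJ)/def2-SVP in the gas phase is 8.9 kcal/mol above the minimum at the reactant end of the path, with C9-C3 at 2.77 Å (bond order 0.15).

Where does the transition state lie? The transition state comes at 32% of the stretch of the path in which the bonds change.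

How high is the barrier? The calculation gives an 11.6 kcal/mol barrier in electronic energy above the minimum at the reactant end of the path at B3LYP-D3(BJ)/def2-SVP in the gas phase. Beside it stands a 9.6 kcal/mol barrier in electronic energy above the minimum at the reactant end of the path at ωB97M-V/def2-TZVP//B3LYP-D3(BJ)/def2-SVP in the gas phase.

How far has C9-C3 come at the transition state? Early or late is judged here by the bond order: the forming bond has come 25% of its way at the transition state (early under 40%, late over 60%), which makes it early; the place on the way, in per cent of the stretch, is a second measure. Along the path the bonds change in one stage.

By what point of the stretch has C9-C3 made half of its change? C9-C3 has made half of its change by 50% of the stretch of the path in which the bonds change.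

Now C9 and C3 once more. At 96% of the stretch of the path in which the bonds change, the electronic energy at B3LYP-D3(BJ)/def2-SVP in the gas phase is 25.3 kcal/mol below the minimum at the reactant end of the path, with C9-C3 at 1.68 Å (bond order 0.95). The point at 96% of that stretch is not the path's end: its energy stands 19.0 kcal/mol above the minimum at the product end of the path. The step has a reaction energy of -44.3 kcal/mol in electronic energy between the minima at the two ends of the path at B3LYP-D3(BJ)/def2-SVP in the gas phase. B3LYP-D3(BJ)/def2-SVP puts this step's reaction energy too high: on the same geometries ωB97M-V/def2-TZVP gives -52.1 kcal/mol.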